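In the step `c1coc([S@@:3]([S:9][CH3:5])=[O:2])c1>>[CH2:5]=[S:9].c1coc([S:3][OH:2])c1`, what becomes of H5-O2, H5-C5 and S9-S3, and which molecules stand on each side?

As drawn, from left to right, this step is a syn elimination of a thiosulfinate over five centres, giving a thiocarbonyl compound and a sulfenic acid.

H5-O2 is the new bond on the product side, and H5-C5 and S9-S3 are gone. H5 passes from C5 to O2. C5-S9 rises to a double bond. The reactant `[CH3:5][S:9][S@@:3](=[O:2])c1ccco1` is the thiosulfinate: S3 is a stereocentre as drawn and carries O2 by a double bond, S9 by a single bond, and a furan ring through the ring carbon next to the ring oxygen. S9 bears C5 as a methyl group, with H5 one of its three hydrogens. The product side holds two separate molecules. One is `[CH2:5]=[S:9]`, thioformaldehyde, made of C5 and S9 with two hydrogens on C5. The other is `[OH:2][S:3]c1ccco1`, the sulfenic acid, in which S3 is singly bonded to O2 and to the furan ring.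

By reaction energy is meant the difference between the separate, relaxed molecules of the two sides; both levels are run on one set of geometries, from B3LYP-D3(BJ)/def2-SVP; the comparison is of electronic energies in the gas phase. This step's reaction energy is 10.0 kcal/mol at B3LYP/def2-SVP and 16.2 kcal/mol at B3LYP-D3(BJ)/def2-SVP, a shift of +6.2 kcal/mol. Within the class, over 83 counted steps, shifts run from +6.1 kcal/mol to +8.6 kcal/mol in eight cases of ten, with a median of +7.3 kcal/mol; among those counted, this step lies inside that span. For a further step of this class, the class's rule gives its reaction energy at B3LYP-D3(BJ)/def2-SVP as the one at B3LYP/def2-SVP plus 7.3 kcal/mol; the margin is 1.3 kcal/mol, that span's farthest reach from its median; the margin tells how well the one level can stand in for the other in this class, not how accurate either is. On this step: 10.0 kcal/mol plus 7.3 kcal/mol gives 17.3 kcal/mol; the value computed at B3LYP-D3(BJ)/def2-SVP is 16.2 kcal/mol, 1.1 kcal/mol away, inside the margin.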